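What does anyone see first in `CC(C)/[CH:3]=[CH:4]\[CH2:5][B:2](C)C>>CC(C)[C@@H:3]([B:2](C)C)[CH:4]=[CH2:5]`? The forecaster thought of the empty p orbital on boron. The step drawn here, read from left to right, is a 1,3-borotropic shift of an allylboron compound.

What can be settled from the drawing alone? B2 carries two methyl groups and stands on C5, a methylene end. C3 bears an isopropyl group and is joined to C4 by a double bond. In the product, B2 stands on C3, which still bears the isopropyl group, and C4 and C5 make up a vinyl group. So the B2-C3 bond forms and the B2-C5 bond breaks, while C4-C3 drops to a single bond and C5-C4 rises to a double bond.

What could the empty orbital do along the way? The forecaster reasoned that boron could bridge both ends of the allyl unit at once and share electron density with the pi system. The forecaster pictured a ring-like transition state with boron partly bonded to C3 and to C5. Its carbon frame should look like a nearly symmetric allyl fragment. The vacant orbital should also keep the barrier beneath that of a shift by a group lacking one.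

And what of the two ends being unlike? C5 carries no substituent, whereas C3 carries the isopropyl group. The forecaster reasoned that this group would delay the approach of boron. B2-C3 should therefore be somewhat longer than B2-C5 at the saddle point, with boron roughly equidistant from both ends. Both distances should be stretched well past an ordinary boron-carbon single bond. The forecaster concluded that the transition state would be central.

Each of these claims needs its own test, and the geometry can be tested first. What does an unstretched bond measure in this system? The two ends of the path supply the reference, with B2-C5 measuring 1.59 Å at the reactant end of the path and B2-C3 measuring 1.59 Å at the product end of the path. Now the saddle point, starting from the bond that forms: the optimised structure has B2-C3 measuring 1.88 Å at the transition state. The forecast of 2.25 Å for B2-C3 is 0.37 Å longer than the calculated value. Then the bond that breaks: the same structure has B2-C5 measuring 1.81 Å. The forecast of 2.15 Å for B2-C5 is 0.34 Å longer than the calculated value. Set side by side, B2-C3 at the transition state, 1.88 Å, is longer than B2-C5, 1.81 Å.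

Distances alone leave open how much bonding each contact carries, so a second measure is needed. Bond orders are Wiberg bond orders in the IAO basis and charges are IAO charges, at B3LYP-D3(BJ)/def2-SVP. The calculation assigns B2-C3 with a bond order of 0.56 at the transition state and B2-C5 with a bond order of 0.61. Inside the carbon frame, the saddle point has C5-C4 with a bond order of 1.26 and C4-C3 with a bond order of 1.27. How far has each bond travelled? B2-C3 has covered 57% of the way to its product bond order, and B2-C5 has covered 40% of the way to its product bond order. The two forming and breaking bonds have made 48% of their change in bond order on average. The blind forecast that the transition state would be central holds: the saddle point is central. At the transition state, B2-C3 is further along than B2-C5. The path runs in two stages through a single transition state, with no minimum between them.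

Where does the electron density go? Each atom has to be read against its own starting value. For the migrating atom, the computed structures have B2 with a charge of 0.35 e at the reactant end of the path and B2 with a charge of 0.17 e at the transition state. At the carbon that boron leaves, they have C5 with a charge of -0.38 e at the reactant end of the path and C5 with a charge of -0.32 e at the transition state. At the carbon that receives boron, they have C3 with a charge of -0.14 e at the reactant end of the path and C3 with a charge of -0.16 e at the transition state.

That leaves the energy, and a scale has to be fixed for it. What follows is electronic energy at ωB97M-V/def2-TZVP on geometries from B3LYP-D3(BJ)/def2-SVP in the gas phase wherever nothing else is named, with each barrier counted from the minimum at the reactant end of the path. How do the two ends of the path compare? The calculation arrives at a reaction energy in electronic energy between the minima at the two ends of the path at ωB97M-V/def2-TZVP//B3LYP-D3(BJ)/def2-SVP in the gas phase that comes to 2.3 kcal/mol. Does a surrounding medium move the climb? Going from the gas phase to the SMD (solvation model based on density) continuum model of acetonitrile at B3LYP-D3(BJ)/def2-SVP, in electronic energy, moves the barrier, counted from the reactant at its lowest located minimum, by 0.3 kcal/mol, which counts as about the same. For the other medium, going from the gas phase to the SMD (solvation model based on density) continuum model of toluene at B3LYP-D3(BJ)/def2-SVP, in electronic energy, moves the barrier, counted from the reactant at its lowest located minimum, by 0.0 kcal/mol, which counts as about the same. How high, then, is the climb, and how much does the answer depend on the method? The barrier in electronic energy above the minimum at the reactant end of the path in the gas phase, always with the saddle point and the minima on both sides as optimised at B3LYP-D3(BJ)/def2-SVP, comes to 17.5 kcal/mol at B3LYP-D3(BJ)/def2-SVP, 19.1 kcal/mol at B3LYP/6-31G(d), 19.6 kcal/mol at B3LYP-D3(BJ)/def2-TZVP, 13.6 kcal/mol at M06-2X/6-311+G(d,p) and 15.0 kcal/mol at ωB97M-V/def2-TZVP. The blind forecast of 14.0 kcal/mol for the barrier in electronic energy above the minimum at the reactant end of the path at ωB97M-V/def2-TZVP//B3LYP-D3(BJ)/def2-SVP in the gas phase lies 1.0 kcal/mol under the calculated value and counts as a hit.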